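Which groups sit on the reacting atoms? In both reactions `C=[N+]=[N-]` adds across a terminal alkyne. The methoxymethyl member is drawn as `[CH2:4]=[N+:9]=[N-:2].COC[C:6]#[CH:5]>>COC[C:6]1=[CH:5][N:2]=[N:9][CH2:4]1`, and the cyclopropyl member as `[CH2:4]=[N+:9]=[N-:2].C1CC1[C:6]#[CH:5]>>C1CC1[C:6]1=[CH:5][N:2]=[N:9][CH2:4]1`. C4 is a bare methylene end, N2 is a bare terminal nitrogen, and C5 keeps its one hydrogen. Two bonds form, C4-C6 and N2-C5, and a ring of five atoms closes. C4-N9 drops to a single bond, and C6-C5 is drawn triple on the left and double on the right. The one difference stands on C6, an atom that gains a bond. The methoxymethyl group joins C6 through a carbon bearing two hydrogens, with the oxygen one atom removed. The cyclopropyl group joins C6 directly through a ring carbon bearing one hydrogen.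

What ought that one group to do, judged from the drawing alone? The forecaster reasoned that the dipole would attack as a nucleophile through C4. It expected the barrier to depend chiefly on how well the alkyne takes up the incoming charge. The cyclopropyl ring was expected to donate into the triple bond and make the alkyne a worse partner. The methoxymethyl chain should withdraw density through its oxygen and make the alkyne a slightly better acceptor. The forecaster concluded that the methoxymethyl member would have the lower barrier, and it guessed a figure for the gap.

Unless the sentence names something else, read every energy as electronic energy at ωB97M-V/def2-TZVP on geometries from B3LYP-D3(BJ)/def2-SVP in the gas phase and every barrier as measured from the separated molecules. The blind forecast that the methoxymethyl member would have the lower barrier holds: the barrier in electronic energy above the separated molecules at ωB97M-V/def2-TZVP//B3LYP-D3(BJ)/def2-SVP in the gas phase for the cyclopropyl member, 18.2 kcal/mol, is higher than that for the methoxymethyl member, 16.0 kcal/mol. On the size of the gap, the blind forecast of 1.5 kcal/mol for the gap by which the methoxymethyl member would lie below the other, both barriers taken in electronic energy above the separated molecules at ωB97M-V/def2-TZVP//B3LYP-D3(BJ)/def2-SVP in the gas phase, came out 0.7 kcal/mol too small, which counts as a hit. For the change of group itself, the barrier in electronic energy above the separated molecules at ωB97M-V/def2-TZVP//B3LYP-D3(BJ)/def2-SVP in the gas phase of the cyclopropyl member lies 2.2 kcal/mol above that of the methoxymethyl member.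

What has to be known next is how each transition state is built. Charges are IAO charges and bond orders are Wiberg bond orders in the IAO basis, at B3LYP-D3(BJ)/def2-SVP. The group stands on C6. The bonds to ask about are then C4-C6, which ends on that atom, and N2-C5. How far has each come, and what charge sits on C4, N2 and C5? The two members are about the same in the share of its change in bond order that C4-C6 has made, the share of its change in bond order that N2-C5 has made, the charge on C4, the charge on N2 and the charge on C5, all at the transition state. At what point of the path does each saddle point stand? The transition state is early in both members.

That leaves C6 itself, the atom that bears the group. The methoxymethyl member shows a charge of -0.07 e on C6 at the transition state of the methoxymethyl member, and the cyclopropyl member shows a charge of -0.05 e on C6 at the transition state of the cyclopropyl member.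

Where does each step end, once the ring stands closed? The reaction energy in electronic energy between the separate, relaxed molecules of the two sides at ωB97M-V/def2-TZVP//B3LYP-D3(BJ)/def2-SVP in the gas phase for the cyclopropyl member, -55.9 kcal/mol, is higher than that for the methoxymethyl member, -57.3 kcal/mol.

How far does the gap between the barriers hang on the level of theory? The barrier in electronic energy above the separated molecules at B3LYP-D3(BJ)/def2-SVP in the gas phase for the cyclopropyl member, 15.1 kcal/mol, is higher than that for the methoxymethyl member, 12.7 kcal/mol.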